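`C/[N+:6]([CH2-:2])=[CH:8]/[C:1](C)=O.COCC[C:9]#[CH:7]`

An acetyl group stands on C8 and a methyl group on N6 of the ylide, and a methoxyethyl chain stands on C9 of the alkyne: `C/[N+:6]([CH2-:2])=[CH:8]/[C:1](C)=O.COCC[C:9]#[CH:7]>>COCC[C:9]1=[CH:7][C@H:8]([C:1](C)=O)[N:6](C)[CH2:2]1`. The step drawn here, read from left to right, is a 1,3-dipolar cycloaddition of an azomethine ylide to an alkyne. The ylide `[CH2-:2]/[N+:6](C)=[CH:8]\[C:1](C)=O` carries a formal positive charge on N6 and a formal negative charge on C2, a methylene end. N6 is doubly bonded to C8, which bears one hydrogen and is joined to the carbonyl carbon C1. The alkyne `[CH:7]#[C:9]CCOC` is terminal: C7 bears one hydrogen, and C9 is joined to the first methylene group of the chain. Two bonds form: C8-C7 and C2-C9. C7-C9 drops to a double bond. The product `COCC[C:9]1=[CH:7][C@H:8]([C:1](C)=O)[N:6](C)[CH2:2]1` is a neutral molecule with a five-membered ring, which runs through N6, C2, C9, C7 and C8. In this ring, N6 is singly bonded to both C2 and C8, and C8 is a stereocentre as drawn. The geometries are those optimised in the gas phase, and a solvent model enters by single-point energies on them; each barrier stands above the separated molecules; the level is B3LYP-D3(BJ)/def2-SVP throughout, and the kind of energy is electronic. For this step a barrier of 4.1 kcal/mol in the gas phase stands beside one of 7.4 kcal/mol in a conductor-like polarizable continuum model of acetonitrile; that makes a shift of +3.3 kcal/mol. Among the steps counted for the class, 208 in all, eight of ten shifts lie from +1.9 kcal/mol to +3.3 kcal/mol, around a median of +2.6 kcal/mol; this step, itself counted, lies at the upper edge of that span. Should a further step of the class come up, its barrier in the gas phase plus 2.6 kcal/mol stands for the one in the conductor-like model of acetonitrile; the margin that goes with the estimate is 0.7 kcal/mol (so far does the span reach from its median); that margin is on the change of medium alone. On the present step 4.1 kcal/mol plus 2.6 kcal/mol comes out at 6.7 kcal/mol; in the conductor-like model of acetonitrile the calculation finds 7.4 kcal/mol, a distance of 0.7 kcal/mol, inside the margin; without the 2.6 kcal/mol of the rule the gap is 3.3 kcal/mol.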